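Here is the step: `[RhH:1]<-1(<-[C-:3]#[O+])(<-[CH:5](c2noc(C3=CCCNC3)n2)=[CH2:4]1)(<-[P](C(C)(C)C)(C(C)(C)C)C(C)(C)C)<-[C-]#[O+]>>[Rh:1](<-[P](C(C)(C)C)(C(C)(C)C)C(C)(C)C)(<-[C-:3]#[O+])([C@H:5]([CH3:4])c1nc(C2=CCCNC2)on1)<-[C-]#[O+]`

Start at the far end of the structure, at a six-membered ring with one nitrogen bearing hydrogen and one carbon-carbon double bond. An alkene carbon of that ring connects to a five-membered oxadiazole ring, with an oxygen and two nitrogens. The oxadiazole carries the vinyl group, C5 bonded to C4, and this group sits side-on on Rh1, which also holds the hydride H1. At the start Rh1 bears tri-tert-butylphosphine and two carbon monoxide ligands. What happens here is an insertion of an alkene into a rhodium-hydrogen bond that gives the branched alkyl. As drawn, C4-H1 forms, and Rh1-H1 and Rh1-C4 break. Geometries and energies rest on a neural network potential, OrbMol v2. At the start the alkene lies across the line from Rh1 to H1, so its turn is part of the climb. One arrangement of the ligands was computed.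

The forecaster had the drawing, the type of step and a note on the start, and no number. The forecaster took the hydride as probably axial, with the alkene in the equatorial plane and roughly perpendicular to the rhodium-hydrogen bond, and reasoned that the alkene had to turn before C4 could reach H1, at a cost in back-donation already shared with the carbon monoxide ligands. The electron-poor oxadiazole seemed to hold the alkene firmly, yet also to polarise it, which made hydride delivery to the terminal C4 easier and left the metal on C5, next to the ring. The very bulky phosphine, the forecaster thought, weakened the crowded start and took something off the barrier. The product was pictured as a roughly square-planar alkyl, with relief from losing a ligand, a fairly strong metal-carbon bond beside the electron-poor ring and perhaps an agostic contact from the new methyl group, set against nearby tert-butyl groups and the loss of a rhodium-hydrogen bond and a pi bond, and this pointed to mild exothermicity. The saddle point was taken to be fairly early and compact, as hydride migrations usually are, with the rhodium-hydrogen bond only slightly stretched and the forming bond still long.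

Now the calculation, geometry first. Follow the moving hydrogen from the metal to C4. Rh1-H1 moves from 1.54 Å before the step to 1.61 Å in the transition structure, and the guess for Rh1-H1 at the saddle, 1.64 Å, lay 0.03 Å too long. C4-H1 goes from 1.52 Å at the saddle to 1.09 Å after the step. The forecast of 1.70 Å for C4-H1 at the saddle came out 0.18 Å too long. The metal's contacts with the alkene carbons come next. At the saddle point Rh1-C4 measures 2.29 Å, and Rh1-C5 stands at 2.27 Å at the transition state. Then the bond joining those carbons. Before the step C5-C4 is 1.39 Å, at the transition state 1.42 Å, after the step 1.54 Å. A pair of angles pins down the moving hydrogen. The angle C5-Rh1-H1 measures 76° at the saddle point, and at the saddle point the angle Rh1-H1-C4 comes to 94°. Then a glance at the carbon monoxide labelled C3. Rh1-C3 goes from 1.94 Å before the step to 1.99 Å at the saddle point.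

Energies last. OrbMol v2 approximates ωB97M-V/def2-TZVPD, and a small network taught at this level on similar steps corrected its electronic energies. Here is the frame for every energy below. The zero is the first minimum, with gas-phase electronic energy. The step needs a barrier that comes to 10.6 kcal/mol. The barrier belongs to a single initial conformer. The guess of 11.0 kcal/mol for the barrier proved 0.4 kcal/mol too high. Counted from the start, the final form is 3.2 kcal/mol lower. For the end minus the start the guess came to -4.0 kcal/mol, 0.8 kcal/mol too low. Zero-point energy is missing from the electronic energies, and a hydrogen moves in this step.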